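`C/[CH:6]=[N+:5](/C)[O-:2].CO/[CH:3]=[CH:4]/C>>CO[C@H:3]1[O:2][N:5](C)[C@H:6](C)[C@@H:4]1C`

`C/[CH:6]=[N+:5](/C)[O-:2].C/[CH:4]=[CH:3]/C>>C[C@H:6]1[N:5](C)[O:2][C@H:3](C)[C@H:4]1C`

The two reactions shown share their class: either one, taken from left to right as drawn, is a 1,3-dipolar cycloaddition of a nitrone to an alkene.

Both reactions start from the same nitrone: N5, with a formal positive charge, carries a methyl group, is singly bonded to O2, with a formal negative charge, and is doubly bonded to C6, which bears a methyl group. The other molecule on each left-hand side is an alkene with a double bond between C3 and C4, and C4 bears a methyl group. Each right-hand side holds one neutral molecule, a saturated ring of five atoms, with the sequence C3, O2, N5, C6, C4 around it. This ring has two new bonds, C6-C4 and O2-C3. C6-N5 drops to a single bond, and C4-C3 drops to a single bond. The formal charges on N5 and O2 are gone. The one group that is changed stands on C3: the methoxy member has a methoxy group there, bound through its oxygen, and the methyl member has a methyl group. On the left-hand side, this group sits on an atom of the alkene double bond. On the right-hand side, it sits on the ring atom C3, which carries the new bond to O2. In both members and on both sides, the group is therefore directly on an atom whose bonds change.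

Lower means further towards the negative; at 1.0 kcal/mol or less apart, two reaction energies are too close to call; neither the kind of energy nor the medium changes: each number is an electronic reaction energy in the gas phase; right-hand side less left-hand side, taken between the separate, relaxed molecules of the two sides: that is either member's reaction energy; reactants and products keep the structures optimised at B3LYP-D3(BJ)/def2-SVP, at whichever level their energy is computed.

At M06-2X/def2-TZVP, -34.5 kcal/mol is computed as the reaction energy of the methoxy member, -31.3 kcal/mol as that of the methyl member; the two differ by 3.2 kcal/mol, with the methoxy member the lower.

For the reaction energy at ωB97M-V/def2-TZVP the calculation returns -36.6 kcal/mol for the methoxy member and -33.0 kcal/mol for the methyl member; the difference comes to 3.6 kcal/mol, and the lower value belongs to the methoxy member.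

On paper, the methyl member's reaction forwards and the methoxy member's backwards add up to an exchange, whose energy is the methyl member's reaction energy less the methoxy member's.

Putting ωB97M-V/def2-TZVP in place of M06-2X/def2-TZVP shifts the methoxy member's reaction energy by -2.1 kcal/mol and the methyl member's by -1.7 kcal/mol; with its sign, the difference is +3.2 kcal/mol before and +3.6 kcal/mol after the change, 0.4 kcal/mol apart.

The count for this class covers 534 pairs built from 643 reactions: a pair's difference changes by a median of 0.3 kcal/mol, against 1.7 kcal/mol for a reaction energy alone, both as sizes; in eight pairs out of ten the change is 0.6 kcal/mol or less; for the 381 pairs that can be ranked at M06-2X/def2-TZVP, the ranking at ωB97M-V/def2-TZVP is the same in 357, reversed in none and too close to call in 24; this pair is one of the pairs counted for the class.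

If a further pair from the class is to be judged, estimate the difference at ωB97M-V/def2-TZVP by the one at M06-2X/def2-TZVP; eight times out of ten the two lie within 0.6 kcal/mol; the lower member stays the lower in 357 of 381 pairs that can be ranked; a difference changes by 0.3 kcal/mol in the median, a reaction energy on its own shifts by 1.7 kcal/mol: at least twice as much; the counts compare one setting with the other and give no verdict on either level.

This pair's own difference changes by 0.4 kcal/mol between the two settings, within the rule's 0.6 kcal/mol; at M06-2X/def2-TZVP as at ωB97M-V/def2-TZVP, the lower reaction energy belongs to the methoxy member.

How often such an estimate holds was counted on some computed cases of the class; for further cases it may hold less often.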